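`Br[C:1]([CH:6]=[CH2:8])=[CH2:9].CO/[CH:5]=[CH:3]/C#N`

Groups first, straight off the drawings. C1 carries a bromine, C3 a cyano group, and C5 a methoxy group, attached through its oxygen. C6, C8 and C9 carry hydrogens and nothing else: C6 has one, while C8 and C9 are methylene ends with two each.

The diene is `Br[C:1]([CH:6]=[CH2:8])=[CH2:9]`. C1 is an inner carbon, bonded to the methylene end C9 and to C6, and C6 is in turn bonded to the other methylene end, C8. Its partner is the alkene `CO/[CH:5]=[CH:3]/C#N`, with C5 and C3 as the two alkene carbons. Each of these has one hydrogen, and the alkene is drawn E, with the methoxy group and the cyano group on opposite sides of the double bond.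

Two bonds form in this step: C8-C5 joins a methylene end of the diene to the methoxy-bearing carbon, and C9-C3 joins the other methylene end to the cyano-bearing carbon. In the same step, C5-C3, C8-C6 and C1-C9 each drop to a single bond, and C6-C1 rises to a double bond. The reacting atoms form a ring of six atoms at the transition state, and this path is exo.

The product is the cyclohexene `CO[C@@H:5]1[CH2:8][CH:6]=[C:1](Br)[CH2:9][C@H:3]1C#N`, whose ring runs C1, C9, C3, C5, C8, C6 and back to C1. The bromine stays on C1, now a ring alkene carbon, and C6 keeps its hydrogen. The cyano group stays on C3 and the methoxy group on C5. These are neighbouring ring carbons, each with one hydrogen, and both are drawn as stereocentres. C9 stands between C1 and C3, and C5 sits opposite C1 on the ring.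

50 reactions that we have computed ourselves make up a card of this reaction's class: each, as drawn, a Diels-Alder reaction, each with a path that joins its two ends; all of them are computed here along the path that puts the dienophile's carbonyl, cyano or nitro group exo (away from the diene's inner carbons) and places the carbon that bears it 1,3 to the diene's substituted carbon on the new ring, and pair a 2-substituted open-chain diene with an (E)-1,2-disubstituted alkene. A barrier counts from the separated molecules; all energies are electronic, at ωB97M-V/def2-TZVP//B3LYP-D3(BJ)/def2-SVP in the gas phase. The card's barriers have a median of 19.4 kcal/mol; eight of ten lie between 16.4 kcal/mol and 24.2 kcal/mol. As an estimate for a member left out, the median of the others has a mean absolute error of 2.6 kcal/mol; for 54% of the members it lies within two kcal/mol. Made without this reaction, the estimate is 19.3 kcal/mol. Its calculated barrier is 25.2 kcal/mol. Among the card's barriers this one lies over the upper end of the span that holds eight of ten. The estimate came out 5.9 kcal/mol too low, a miss larger than the card's mean error of 2.6 kcal/mol. At the saddle point, for C8-C5 eight of ten of the card's reactions have 2.07 Å to 2.18 Å, the card estimates 2.13 Å, and the calculation gives 2.14 Å; for C9-C3 eight of ten of the card's reactions have 2.26 Å to 2.47 Å, the card estimates 2.38 Å, and the calculation gives 2.26 Å. The saddle point is early, judged by how far the bond changes have come.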